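The bonds to make and break stand in `CC[C@H:2]([CH:8]=[CH2:1])[O:6][C:7](N(C)C)=[CH2:3]>>CC/[CH:2]=[CH:8]/[CH2:1][CH2:3][C:7](N(C)C)=[O:6]`: C3-C1 forms between two methylene ends, and O6-C2 breaks at the ether oxygen. The reactant is an open-chain ether whose oxygen O6 links C2 and C7. C2 is a stereogenic carbon carrying one hydrogen, an ethyl group and a vinyl group made up of C8 and C1. C7 carries a dimethylamino group and is double-bonded to the methylene carbon C3. Read from one end, C1, C8, C2, O6, C7 and C3 make a chain of six atoms with a methylene carbon at each end. At the transition state these reacting atoms form a ring of six atoms, in the chair shape. In the same step, C7-O6 rises to a double bond, C3-C7 drops to a single bond, C2-C8 rises to a double bond, and C8-C1 drops to a single bond. The product is an open-chain amide: C7 now bears the carbonyl oxygen O6, C1 and C3 are neighbouring methylene carbons, and C2, no longer stereogenic, sits in a trans alkene with C8.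

A card (a summary in numbers, counted over reactions of one class) of this reaction's class rests on 41 reactions that we have computed ourselves; each is, as drawn, a Claisen-type [3,3]-sigmatropic rearrangement of an allyl vinyl or allyl aryl ether, sulfide or amine; without exception they start from an allyl vinyl ether with a group on its oxygen-bearing allyl carbon and a methoxy or dimethylamino group on its oxygen-bearing vinyl carbon; for each the path counted is the one that passes through a chair-shaped saddle point and forms the new stereogenic double bond in the (E) form. The setting: electronic energy, ωB97M-V/def2-TZVP//B3LYP-D3(BJ)/def2-SVP, the gas phase; a barrier is measured from the minimum at the reactant end of the path. On the card the middle eight tenths of the barriers run from 18.9 kcal/mol to 23.7 kcal/mol, around a median of 20.5 kcal/mol. Estimating each member by the median of all the others gives a mean absolute error of 1.6 kcal/mol, and 68% of the members come out within two kcal/mol. This reaction's own estimate, made without it, is 20.5 kcal/mol. Calculated, this reaction's barrier is 23.7 kcal/mol. This barrier lies at the upper edge of the span in which eight of ten of the card's barriers lie, within 0.1 kcal/mol of that end. 3.2 kcal/mol too low: so the estimate came out, a miss larger than the card's mean error of 1.6 kcal/mol. At the saddle point, in eight of ten of the card's reactions C3-C1 measures between 2.41 Å and 2.64 Å; the card's estimate is 2.53 Å, the calculated length 2.41 Å; in eight of ten of the card's reactions O6-C2 measures between 1.83 Å and 1.89 Å; the card's estimate is 1.87 Å, the calculated length 1.87 Å.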